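I start with the drawings. The azide is `C[Si](C)(C)[N:1]=[N+:2]=[N-:6]`, with a trimethylsilyl group on N1. The alkene is `C/[CH:3]=[CH:4]/C=O` in the formyl member and `C/[CH:4]=[CH:3]/C` in the methyl member. C3 carries a methyl group in both. C4 carries the group that varies: a formyl group in one member, a methyl group in the other. I write out the formyl step to fix the labels: `C[Si](C)(C)[N:1]=[N+:2]=[N-:6].C/[CH:3]=[CH:4]/C=O>>C[Si](C)(C)[N:1]1[N:2]=[N:6][C@@H:3](C)[C@@H:4]1C=O`. Two bonds form, N1-C4 and N6-C3. The ring in the product has five atoms: N1, N2, N6, C3 and C4. The varied group stands directly on C4, an atom that takes a new bond. That is my starting point.

What should this one change do? The forecaster reasoned that two methyl groups would give the alkene the wrong polarity for the azide. It reasoned that a conjugated formyl group would pull the empty orbital of the alkene down strongly. That alkene should then be a good acceptor for the terminal nitrogen of the azide. The forecaster reasoned that the formyl group would stay conjugated at the transition state. It thought a methyl group on C4 would feel the silyl group on N1 more strongly than a formyl group would. The forecaster concluded that the formyl member would have the lower barrier. It also guessed a size for the gap.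

Energies are given in electronic energy at ωB97M-V/def2-TZVP//B3LYP-D3(BJ)/def2-SVP in the gas phase, unless something else is named, and a barrier is counted from the separated molecules. The blind forecast that the formyl member would have the lower barrier holds: the barrier in electronic energy above the separated molecules at ωB97M-V/def2-TZVP//B3LYP-D3(BJ)/def2-SVP in the gas phase for the formyl member, 21.0 kcal/mol, is lower than that for the methyl member, 23.7 kcal/mol. On the size of the gap, the blind forecast of 4.0 kcal/mol for the gap by which the formyl member would lie below the other, both barriers taken in electronic energy above the separated molecules at ωB97M-V/def2-TZVP//B3LYP-D3(BJ)/def2-SVP in the gas phase, came out 1.3 kcal/mol too large, which counts as a hit. From member to member, the barrier in electronic energy above the separated molecules at ωB97M-V/def2-TZVP//B3LYP-D3(BJ)/def2-SVP in the gas phase of the formyl member lies 2.7 kcal/mol below that of the methyl member. A second pair of barriers sits beside these: the barrier in electronic energy above the separated molecules at B3LYP-D3(BJ)/def2-SVP in the gas phase for the formyl member, 14.1 kcal/mol, is lower than that for the methyl member, 17.8 kcal/mol.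

Where does each step end? I settle that now. The reaction energy in electronic energy between the separate, relaxed molecules of the two sides at ωB97M-V/def2-TZVP//B3LYP-D3(BJ)/def2-SVP in the gas phase for the formyl member, -20.7 kcal/mol, is higher than that for the methyl member, -25.4 kcal/mol.

Next I go into the two transition states, one bond at a time. The bond orders are of Wiberg's kind, in the IAO basis and the charges are IAO charges, at B3LYP-D3(BJ)/def2-SVP. The varied group sits on C4. I begin with N1-C4, and I add the far end of the azide, N6. For these two, the two members are about the same in the share of its change in bond order that N1-C4 has made and the charge on N6, all at the transition state. The other new bond is N6-C3, at the carbon with the methyl group in both members. For this bond, the share of its change in bond order that N6-C3 has made at the transition state of the methyl member, 39%, is smaller than that at the transition state of the formyl member, 47%.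

Now I check the charges, atom by atom. At the carbon with the varied group, the charge on C4 at the transition state of the formyl member, -0.16 e, is more negative than that at the transition state of the methyl member, -0.08 e. At the other alkene carbon, the charge on C3 at the transition state of the formyl member, -0.09 e, is more positive than that at the transition state of the methyl member, -0.13 e. One reacting atom remains, the nitrogen with the silyl group. There, the charge on N1 at the transition state of the formyl member, -0.40 e, is more positive than that at the transition state of the methyl member, -0.46 e.

Does the charge on N1 go along with the barrier here?

In this pair the lower barrier in electronic energy above the separated molecules at ωB97M-V/def2-TZVP//B3LYP-D3(BJ)/def2-SVP in the gas phase goes with the less negative charge on N1 at the transition state.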